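`FC(F)(F)c1cccc[n:2]1.FC(F)(F)[C:7](=[O:1])[O:6][OH:5]`

What happens between this pyridine and this peracid, and how much does the barrier depend on the calculation behind it?

Let us begin with the groups at the reacting atoms. The ring nitrogen N2 of the pyridine is flanked by a ring carbon bearing a trifluoromethyl group and by a ring carbon bearing a hydrogen; N2 itself carries no hydrogen and no formal charge. In the peracid, C7 bears another trifluoromethyl group, a doubly bonded O1 and a singly bonded O6. O6 is joined to O5, and O5 bears H5. Here is the whole step as drawn: `FC(F)(F)c1cccc[n:2]1.FC(F)(F)[C:7](=[O:1])[O:6][OH:5]>>FC(F)(F)c1cccc[n+:2]1[O-:5].FC(F)(F)[C:7]([OH:1])=[O:6]`. As drawn, from left to right, this step is an oxidation of a pyridine at nitrogen to its N-oxide by a peracid.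

Now take the changes atom by atom, starting at N2. N2-O5 forms, and the peroxide link O5-O6 breaks. O5-H5 breaks too, and H5-O1 forms, so H5 passes from one oxygen of the peracid to another. At C7 the two oxygens exchange their roles: O6-C7 rises to a double bond, and C7-O1 drops to a single bond. What is new in the pyridine product is the oxygen on the ring nitrogen, with a formal plus charge on N2 and a formal minus charge on O5. The peracid leaves as a carboxylic acid.

Both barriers are electronic energies in the gas phase, counted from the separated molecules, on geometries from B3LYP-D3(BJ)/def2-SVP. The barrier of this step: 8.2 kcal/mol at B3LYP-D3(BJ)/def2-SVP; 19.0 kcal/mol at ωB97M-V/def2-TZVP; the move, +10.8 kcal/mol. The median move among 58 steps of its class computed alike is +10.6 kcal/mol; eight of ten moves range from +10.1 kcal/mol to +12.0 kcal/mol: this step lies inside that span. On a next step computed alike the B3LYP-D3(BJ)/def2-SVP barrier and the class's median together estimate the barrier that ωB97M-V/def2-TZVP would give, allowance 1.4 kcal/mol: of the steps counted, eight of ten or more bear that out. The bare distance between this step's two barriers is 10.8 kcal/mol; once the median is added the distance is 0.2 kcal/mol (the sum: 18.8 kcal/mol): within the allowance. This step is one of the 58 steps counted.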